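Take the bonds that have to be made and broken in `N[C:7](=O)/[C:8](N)=[C:4](/N)[C:5](N)=O>>N[C:7](=O)[C:5](N)=O.N[C:8]#[C:4]N`: C5-C7 forms, while C5-C4 and C7-C8 break. C8-C4 is drawn double in the reactant and triple in the product. What else can you read off the drawing? C7 and C5 each carry a doubly bonded oxygen and an amino group. C7 is bonded to C8 and C5 to C4, and C8 and C4 each carry an amino group as well. One molecule goes in and two come out: C7 and C5 leave joined to each other, and C8 and C4 leave as the triply bonded pair.

What shape does the step pass through? At the saddle point the reacting atoms form a ring of four atoms. The saddle point and the minima on both sides were optimised at B3LYP-D3(BJ)/def2-SVP, and every other level you meet here is a single point on those geometries. So ask yourself two things. How high is the barrier, and what is the reaction energy? And how far do these numbers differ from level to level?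

Energies are given in electronic energy at B3LYP-D3(BJ)/def2-SVP in the gas phase, unless something else is named, and a barrier is counted from the minimum at the reactant end of the path. How high is the climb, then? The step has a barrier in electronic energy above the minimum at the reactant end of the path at B3LYP-D3(BJ)/def2-SVP in the gas phase that comes to 97.6 kcal/mol. And the energy of the whole step? For that, the calculation finds a reaction energy of 41.1 kcal/mol in electronic energy between the minima at the two ends of the path at B3LYP-D3(BJ)/def2-SVP in the gas phase.

Next comes B3LYP/def2-SVP, with the same basis set and again a single point on those geometries. The saddle point now shows a barrier in electronic energy above the minimum at the reactant end of the path at B3LYP/def2-SVP//B3LYP-D3(BJ)/def2-SVP in the gas phase that comes to 97.9 kcal/mol. For the whole step you get a reaction energy of 40.3 kcal/mol in electronic energy between the minima at the two ends of the path at B3LYP/def2-SVP//B3LYP-D3(BJ)/def2-SVP in the gas phase. What does that come to against the level of the geometries? Going from B3LYP-D3(BJ)/def2-SVP to B3LYP/def2-SVP//B3LYP-D3(BJ)/def2-SVP, in electronic energy in the gas phase, moves the barrier, counted from the minimum at the reactant end of the path, by 0.2 kcal/mol, which counts as about the same.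

Last comes one further single point on the same structures. For the saddle point you now have a barrier in electronic energy above the minimum at the reactant end of the path at ωB97M-V/def2-TZVP//B3LYP-D3(BJ)/def2-SVP in the gas phase that comes to 96.6 kcal/mol. The whole step comes out with a reaction energy of 39.0 kcal/mol in electronic energy between the minima at the two ends of the path at ωB97M-V/def2-TZVP//B3LYP-D3(BJ)/def2-SVP in the gas phase.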